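Question: in `Fc1ccccc1-[c:8]1[n:4][n:3][n:6](-c2ccccc2)[n:2]1>>Fc1ccccc1[C:8]#[N+:2][N-:6]c1ccccc1.[N:4]#[N:3]`, what becomes of C8-N4 and N6-N3, the two bonds that have to break, and of C8-N2 and N3-N4, the two whose order changes, and what does the barrier of the step come to?

The step drawn here, read from left to right, is a loss of dinitrogen from a 2,5-disubstituted tetrazole to a nitrile imine.

The reactant `Fc1ccccc1-[c:8]1[n:4][n:3][n:6](-c2ccccc2)[n:2]1` is built on a five-membered ring of one carbon and four nitrogen atoms. Read round the ring from the carbon, the atoms are C8, N4, N3, N6 and N2, and N2 is bonded back to C8. The ring carries two substituents. C8 bears a phenyl ring with a fluorine atom on the carbon next to the point of attachment. N6 bears a plain phenyl ring. N4, N3 and N2 bear no substituent. The two substituted ring atoms are therefore separated on one side by N2 alone and on the other by the pair N4 and N3. That pair is what the step cuts out of the ring: C8-N4 breaks on one side of it, and N6-N3 breaks on the other. No bond forms between atoms that were apart in the reactant. The ring is opened at two places, and its five atoms end in two molecules.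

In `[N:4]#[N:3]`, N3-N4 rises to a triple bond, and N3 and N4 have no other partner. In `Fc1ccccc1[C:8]#[N+:2][N-:6]c1ccccc1`, the open chain of C8, N2 and N6, C8-N2 rises to a triple bond, N2 now bears a formal positive charge and N6 a formal negative charge. The fluorine atom and both phenyl rings stay as drawn in the reactant.

In this class one molecule passes through the saddle point; level, geometries and harmonic frequencies: B3LYP-D3(BJ)/def2-SVP; an ideal gas, 298.15 K, 1 atm; barriers count from the reactant at its lowest located minimum. From electronic to Gibbs free energy a barrier adds three changes: zero-point energy, thermal enthalpy, and entropy times minus the temperature. 37.7 kcal/mol in electronic energy, 33.0 kcal/mol in free energy: a correction of -4.7 kcal/mol. The entropy term alone comes to -1.7 kcal/mol: a single molecule keeps its translation and nearly all its rotation on the way to the saddle point. In the 197 reactions counted for this class the median correction is -4.7 kcal/mol, four in five from -5.0 kcal/mol to -4.1 kcal/mol; here it lies inside that range. A margin of 0.6 kcal/mol around the electronic barrier less 4.7 kcal/mol took in at least four in five of these reactions: keep it for a further reaction. For this reaction the median correction gives 33.0 kcal/mol, the computed barrier 33.0 kcal/mol: a gap of 0.0 kcal/mol, inside the margin.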